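Student: How close can somebody come to the barrier and the saddle-point geometry of this ring opening with nothing but the drawn structures?

Let us begin with what the forecaster could see. It had the reactant `C[CH:1]1[CH:5](C)[C:8]1(C)[CH:4]=O`, the product `C[CH:1]([CH:4]=O)/[C:8](C)=[CH:5]\C`, the list of bonds that change, and the method and the medium. It saw no energy, no distance and no bond order.

The structures themselves say this. In the reactant C1, C5 and C8 make up a three-membered ring, each ring carbon carries a methyl group, and C8 also carries the formyl carbon C4. In the product the ring is gone. C1-C5 breaks, C8-C4 breaks and C1-C4 forms, so the formyl group sits on the neighbouring carbon, and C8-C5 rises to a double bond. The reacting atoms C1, C4, C8 and C5 form a ring of four atoms at the transition state.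

Now the reasoning. The forecaster reasoned that opening the small ring should make the stretching of C1-C5 cheap. It thought that the carbon-oxygen double bond of the migrating group could stabilise what develops at C4, and that the methyl groups should do likewise at the ring carbons. Against this, the forecaster argued that C4 would be bound strongly to neither C8 nor C1 at the transition state, and that the orbital alignment should be poor; the barrier it expected was set on these grounds. For the geometry, the forecaster pictured both breaking bonds stretched to much the same degree. It expected the energy released by the reaction to leave the transition state central.

Next, the calculation. One convention for the energies: unless something else is named, an energy here is an electronic energy at B3LYP-D3/TZVP in the gas phase, and a barrier is counted from the reactant as the data set optimised it on its own. The RGD1 data set gives the energies, at B3LYP-D3/TZVP; ours, on the set's geometries, are the bond orders and charges, at B3LYP-D3(BJ)/def2-SVP; the set assigned the saddle point to this reaction with a trained classifier, and it reports no path followed from it at a DFT level. On the meaning of the electronic quantities: charges are IAO charges and bond orders are Wiberg bond orders in the IAO basis, at B3LYP-D3(BJ)/def2-SVP on the data set's geometries.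

Geometry comes before energy. The calculation gives 1.57 Å for C1-C4 and 1.59 Å for C8-C4 and 2.14 Å for C1-C5 at the transition state. Set side by side, C1-C4 at the transition state, 1.57 Å, and C8-C4, 1.59 Å, are about the same, and C1-C5 at the transition state, 2.14 Å, is longer than C8-C4, 1.59 Å. The bond orders at the same point show C1-C4 with a bond order of 0.80 at the transition state, C8-C4 with a bond order of 0.78 and C1-C5 with a bond order of 0.40. The calculation also gives C8-C5 with a bond order of 1.37. On how far each bond has changed: C1-C4 has made 83% of its change in bond order, and C8-C4 has made 22% of its change in bond order. For the ring bond, C1-C5 has made 59% of its change in bond order. Over all of them, the three forming and breaking bonds have made 55% of their change in bond order on average.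

Then the energies. The calculation gives a 69.0 kcal/mol barrier in electronic energy at B3LYP-D3/TZVP in the gas phase (above the reactant as the data set optimised it on its own). Between the two sides it gives a reaction energy of -5.1 kcal/mol in electronic energy at B3LYP-D3/TZVP in the gas phase (between the molecules of the two sides, each as the data set optimised it on its own). For the way back there is a reverse barrier in electronic energy at B3LYP-D3/TZVP in the gas phase (above the product as the data set optimised it on its own) that comes to 74.1 kcal/mol.

That leaves the verdicts, item by item. On the ring bond: the blind forecast of 2.10 Å for C1-C5 at the transition state came out 0.04 Å too short, which counts as a hit. On the bond from the formyl carbon to the quaternary carbon: the forecast of 2.05 Å for C8-C4 came out 0.46 Å too long. On the position of the saddle point: the blind forecast that the transition state would be central holds: this is a central transition state. On the height: the blind forecast of 45.0 kcal/mol for the barrier in electronic energy at B3LYP-D3/TZVP in the gas phase (above the reactant as the data set optimised it on its own) came out 24.0 kcal/mol too low.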